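`C/[N+:7]([O-:8])=[CH:5]/C1CC1.COC(=O)C[C:3]#[CH:6]`

Five atoms make up the ring in which the bonds change, and we write them on the board by label: C5, N7, O8, C3 and C6. Here is the step as drawn: `C/[N+:7]([O-:8])=[CH:5]/C1CC1.COC(=O)C[C:3]#[CH:6]>>COC(=O)C[C:3]1=[CH:6][C@@H:5](C2CC2)[N:7](C)[O:8]1`. The step drawn here, read from left to right, is a 1,3-dipolar cycloaddition of a nitrone to an alkyne.

Let us read the left side slowly. In the first partner, N7 bears a formal positive charge and a methyl group, O8 bears a formal negative charge, and N7 is double-bonded to C5. C5 carries one hydrogen and a three-membered carbon ring. In the second partner, C3 and C6 share a triple bond. C6 is the terminal carbon, with one hydrogen. C3 carries a methylene group, and that methylene is attached to the methyl ester group.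

Now we read across the arrow. C5 is bonded to C6 on the right and O8 is bonded to C3, so two bonds form: C5-C6 and O8-C3. C5-N7 drops to a single bond, and C6-C3 is drawn as a double bond. O8 now sits in the ring between N7 and C3. The methyl group stays on N7, the three-membered ring stays on C5, and the ester arm stays on C3. C5 has four different neighbours on the right, and the drawing gives it a defined configuration.

To walk the path, we need a common language for the numbers. Throughout, the level is B3LYP-D3(BJ)/def2-SVP in the gas phase, the energies are given in electronic energy and a barrier is counted from the complex of the two partners, unless something else is named. Also, charges are IAO charges and bond orders are Wiberg bond orders in the IAO basis.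

Our eyes stay on two pairs of atoms, C5 with C6 and O8 with C3, and on the distance across each pair. Once 25% of the stretch of the path in which the bonds change lies behind, the electronic energy at B3LYP-D3(BJ)/def2-SVP in the gas phase has come to 16.2 kcal/mol above the complex of the two partners; C5-C6 measures 2.35 Å (bond order 0.18), O8-C3 measures 2.27 Å (0.16).

Where on this stretch does the transition state lie? The transition state comes at 40% of the stretch of the path in which the bonds change.

How high is that transition state? The calculation puts it at a barrier of 18.7 kcal/mol in electronic energy above the complex of the two partners at B3LYP-D3(BJ)/def2-SVP in the gas phase. Beside that number stands a barrier of 20.8 kcal/mol in electronic energy above the complex of the two partners at ωB97M-V/def2-TZVP//B3LYP-D3(BJ)/def2-SVP in the gas phase.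

How far have the two forming bonds come there, judged by bond order? The two forming bonds have made 32% of their change in bond order at the transition state, on average: by that measure (under 40% early, over 60% late) it is early; where it lies on the way, in per cent of the stretch, is another measure. The path has a single stage.

Now we return to C5-C6 and O8-C3 and read them once again. Once 99% of the stretch of the path in which the bonds change lies behind, the electronic energy at B3LYP-D3(BJ)/def2-SVP in the gas phase has come to 28.6 kcal/mol below the complex of the two partners; C5-C6 measures 1.57 Å (bond order 0.96), O8-C3 measures 1.44 Å (0.97). The path goes on beyond the point at 99% of that stretch: the energy there is still 8.5 kcal/mol above the minimum at the product end of the path. For this step the calculation gives a reaction energy of -37.1 kcal/mol in electronic energy between the minima at the two ends of the path at B3LYP-D3(BJ)/def2-SVP in the gas phase.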